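Which groups sit on the reacting atoms, or right beside them? Take the nitrile oxide `CC(C)[C:5]#[N+:4][O-:3]`. Its reacting chain runs from C5 through N4 to O3: C5 is triple-bonded to a positively charged N4, and N4 carries a negatively charged O3. An isopropyl group sits on C5, and O3 bears nothing further. This molecule is the same in all four members.

The partner in the hydroxymethyl member is the alkyne `C[C:6]#[C:8]CO`. Its triple bond joins C6 and C8. C6 carries a methyl group and C8 carries the hydroxymethyl group, whose oxygen stands one carbon away from C8.

What do the two molecules do to each other? The reaction as drawn is `CC(C)[C:5]#[N+:4][O-:3].C[C:6]#[C:8]CO>>CC(C)[c:5]1[n:4][o:3][c:6](C)[c:8]1CO`. Two bonds form, C5-C8 and O3-C6, and at the transition state the reacting atoms make a ring of five atoms: C5, N4, O3, C6 and C8. In the drawn product `C[c:6]1[o:3][n:4][c:5](C(C)C)[c:8]1CO`, the methyl group stands on C6, beside O3, and the hydroxymethyl group stands on C8, beside the isopropyl-bearing C5. The same two bonds form in every member, and the labels of the reacting atoms stay the same.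

What changes from one member to another? Only the group on C8, which sits directly on one end of the new C5-C8 bond. In the methylthio member the alkyne is `C[C:6]#[C:8]SC`: sulfur is bonded straight to C8, with a methyl group beyond it. In the ethyl member, `C[C:6]#[C:8]CC`, C8 bears a chain of two carbons. In the trifluoromethyl member, `C[C:6]#[C:8]C(F)(F)F`, C8 bears a carbon with three fluorine atoms. Read by the atom bonded to C8, the members fall into two groups: three have carbon there, and the methylthio member has sulfur. Among those three, the hydroxymethyl and ethyl groups are attached through a carbon with two hydrogens, and the trifluoromethyl group through a carbon with none.

What might this change do to the barrier? The forecaster reasoned that a nitrile oxide should react fastest with an electron-poor partner. It expected that the trifluoromethyl group would pull electron density from C8 and give the lowest barrier. The forecaster argued that the hydroxymethyl group would withdraw mildly by induction and that its hydroxyl hydrogen could lean toward the oxygen end of the dipole. That member should come second. The ethyl group was thought to be a simple weak donor that would leave its member third. The forecaster expected that the lone pair on sulfur would make C6 the nucleophilic end and that this polarization would work against the C5-C8 bond. The methylthio member should then have the highest barrier.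

How high are the barriers? Energies are given in electronic energy at ωB97M-V/def2-TZVP//B3LYP-D3(BJ)/def2-SVP in the gas phase and a barrier is counted from the separated molecules, unless something else is named. The blind forecast that the barriers would rise in the order the trifluoromethyl member, the hydroxymethyl member, the ethyl member and the methylthio member does not hold: in rising order of the barrier in electronic energy above the separated molecules at ωB97M-V/def2-TZVP//B3LYP-D3(BJ)/def2-SVP in the gas phase: the trifluoromethyl member, 10.4 kcal/mol; the methylthio member, 13.2 kcal/mol; the hydroxymethyl member, 15.1 kcal/mol; the ethyl member, 16.4 kcal/mol. The four members span a range of 6.0 kcal/mol between the lowest and the highest value of the barrier in electronic energy above the separated molecules at ωB97M-V/def2-TZVP//B3LYP-D3(BJ)/def2-SVP in the gas phase in the series. Beside that stands a range of 6.5 kcal/mol between the lowest and the highest value of the barrier in electronic energy above the separated molecules at B3LYP-D3(BJ)/def2-SVP in the gas phase in the series.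

What else changes from member to member? Take the reaction energy of each member. In rising order of the reaction energy in electronic energy between the separate, relaxed molecules of the two sides at ωB97M-V/def2-TZVP//B3LYP-D3(BJ)/def2-SVP in the gas phase: the trifluoromethyl member, -88.3 kcal/mol; the methylthio member, -84.9 kcal/mol, and the hydroxymethyl member, -84.7 kcal/mol, about the same; the ethyl member, -82.6 kcal/mol. Does the reaction energy go along with the barrier here? Among the four members, in every pair that differs in both, the lower barrier in electronic energy above the separated molecules at ωB97M-V/def2-TZVP//B3LYP-D3(BJ)/def2-SVP in the gas phase goes with the lower reaction energy between the separate, relaxed molecules of the two sides; in one further pair the barrier differs though the reaction energy does not. The next stop is the pair of new bonds at the transition state.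

How far apart are the reacting atoms at that point? For this and for the charges further on, the bond orders are of Wiberg's kind, in the IAO basis and the charges are IAO charges, at B3LYP-D3(BJ)/def2-SVP. The optimised structures show lengths of 2.28 Å for C5-C8 and 2.27 Å for O3-C6 at the transition state of the trifluoromethyl member and lengths of 2.27 Å for C5-C8 and 2.30 Å for O3-C6 at the transition state of the methylthio member. Beside them stand lengths of 2.25 Å for C5-C8 and 2.33 Å for O3-C6 at the transition state of the hydroxymethyl member and lengths of 2.24 Å for C5-C8 and 2.35 Å for O3-C6 at the transition state of the ethyl member. C5-C8 and O3-C6 are about equally far along at the transition state of the trifluoromethyl member, and C5-C8 and O3-C6 are about equally far along at the transition state of the methylthio member. Over the whole series, the transition state is early in all four members. And the O3-C6 distance at the transition state, does it go along with the barrier? Among the four members, in every pair that differs in both, the lower barrier in electronic energy above the separated molecules at ωB97M-V/def2-TZVP//B3LYP-D3(BJ)/def2-SVP in the gas phase goes with the shorter O3-C6 distance at the transition state; in three further pairs the barrier differs though that distance does not.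

The charges come next, starting at C6, the alkyne carbon with the methyl group. In rising order of the charge on C6 at the transition state: the ethyl member, -0.01 e, and the methylthio member, -0.01 e, and the hydroxymethyl member, 0.00 e, about the same; the trifluoromethyl member, 0.07 e. At C8, where the group varies, in rising order of the charge on C8 at the transition state: the methylthio member, -0.27 e; the trifluoromethyl member, -0.18 e; the hydroxymethyl member, -0.13 e; the ethyl member, -0.10 e. Does the charge on C8 at the transition state go along with the barrier? Among the four members, in five of the six pairs that differ in both, the lower barrier in electronic energy above the separated molecules at ωB97M-V/def2-TZVP//B3LYP-D3(BJ)/def2-SVP in the gas phase goes with the more negative charge on C8 at the transition state, in the other one with the less negative.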